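Looking at `FC(F)(F)O/[C:1](=[CH:2]\CCCC[CH:7]=[CH2:3])[CH:5]=[CH2:9]>>FC(F)(F)O[C:1]1=[CH:5][CH2:9][CH2:3][C@@H:7]2CCCC[C@@H:2]21`, the forecaster reasoned that C9, C5, C1 and C2 would act as the diene and that C7 and C3 would act as the alkene partner. The step drawn here, read from left to right, is an intramolecular Diels-Alder reaction. The trifluoromethoxy group sits on C1, an inner carbon of the diene. C9 is the methylene end of the diene and C3 is the methylene end of the alkene, while a chain of four carbons links C2 to C7. Two new bonds form, C2-C7 and C9-C3. In the same step C1-C5 rises to a double bond, and C2-C1, C5-C9 and C7-C3 each drop to a single bond. The drawn product holds two six-membered rings that share one bond.

The forecaster reasoned that the oxygen on C1 would donate lone-pair density into the diene. It argued that the trifluoromethyl group would pull the other way and that the diene would end up only mildly enriched. The alkene partner was thought to carry no activating group of any kind. The forecaster concluded that the electronic situation would be close to that of a plain hydrocarbon. The chain was expected to help by holding the partners together, and the cis fusion was expected to fold that chain somewhat. The forecaster inferred a figure for the barrier from these factors.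

Both new bonds were expected to be long and partly formed at the saddle point. The forecaster reasoned that a bond between two internal carbons like C2-C7 would be harder to make, and it judged that a bond between two terminal carbons like C9-C3 would be freer. The forecaster thought that the oxygen donor would place frontier density near C2 and would pull C2-C7 slightly shorter. It concluded that these influences would roughly cancel and would leave C2-C7 the slightly shorter of the two. The forecaster pictured two unfinished bonds and a partly pyramidalized diene, and it concluded that the transition state would sit in the middle of the path.

With the forecast laid out, the account turns to the calculation, beginning with the height of the climb. For all that comes next, unless the sentence names something else, read every energy as electronic energy at PBE0-D3(BJ)/def2-SVP on geometries from B3LYP-D3(BJ)/def2-SVP in the gas phase and every barrier as measured from the reactant at its lowest located minimum. The calculation gives a 17.4 kcal/mol barrier at PBE0-D3(BJ)/def2-SVP//B3LYP-D3(BJ)/def2-SVP in the gas phase, in electronic energy, above the reactant at its lowest located minimum. Against that number, the blind forecast of 26.0 kcal/mol for the barrier in electronic energy above the reactant at its lowest located minimum at PBE0-D3(BJ)/def2-SVP//B3LYP-D3(BJ)/def2-SVP in the gas phase came out 8.6 kcal/mol too high. Over the whole step the computed balance is a -53.3 kcal/mol reaction energy at PBE0-D3(BJ)/def2-SVP//B3LYP-D3(BJ)/def2-SVP in the gas phase, in electronic energy, between the reactant and the product, each at its lowest located minimum.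

The geometry of the saddle point comes next, and its ring fusion is cis. The optimised structure has C2-C7 measuring 2.32 Å at the transition state. The forecast of 2.24 Å for C2-C7 came out 0.08 Å too short, which counts as a hit. The partner bond appears with C9-C3 measuring 2.24 Å. On this distance, the forecast of 2.32 Å for C9-C3 came out 0.08 Å too long, which counts as a hit. Even so, the guess that C2-C7 would be the shorter of the two does not hold: C9-C3 is the shorter at the saddle point. The path ends with C2-C7 measuring 1.56 Å at the product end of the path and C9-C3 measuring 1.55 Å.

The saddle point carries a single imaginary frequency of 486i cm-1. Of the stretching of the two forming bonds in the imaginary mode, C9-C3 makes up 58%. In the path as a whole, the path has a single stage.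

How far the electrons have moved is the remaining question, and here by bond order is meant the Wiberg bond order in the IAO basis, by charge the IAO charge, at B3LYP-D3(BJ)/def2-SVP. The new bonds stand at a bond order of 0.31 for C2-C7 at the transition state and a bond order of 0.36 for C9-C3. The bonds of the old framework stand at a bond order of 1.33 for C1-C5, a bond order of 1.48 for C2-C1 and a bond order of 1.53 for C5-C9, and the alkene bond shows a bond order of 1.56 for C7-C3. C2-C7 has covered 31% of the way to its product bond order, and C9-C3 has covered 36% of the way to its product bond order. At the transition state, C9-C3 and C2-C7 are about equally far along. The two forming bonds have made 34% of their change in bond order on average at the transition state. The blind forecast that the transition state would be central does not hold: the saddle point is early. With the geometries unchanged, a better level, ωB97M-V/def2-TZVP, gives this step a barrier of 25.0 kcal/mol and a reaction energy of -44.6 kcal/mol.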